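From `C[C:1]([CH:5]=[CH2:8])=[CH2:9].C[CH:4]=[S:2]>>C[C:1]1=[CH:5][CH2:8][S:2][C@H:4](C)[CH2:9]1`, the bonds to be made are C9-C4 and C8-S2; C4-S2, C9-C1 and C5-C8 each drop to a single bond, and C1-C5 rises to a double bond.

As drawn, from left to right, this step is a hetero-Diels-Alder reaction of a diene with a thiocarbonyl compound.

What are the two molecules on the left? The diene `[CH2:8]=[CH:5][C:1](=[CH2:9])C` is a chain of four carbons, C9, C1, C5 and C8, with a double bond at each end, and C9 and C8 are its two methylene ends. The thiocarbonyl compound `C[CH:4]=[S:2]` carries its double bond between C4 and S2.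

What sits at the atoms of these bonds? C1 bears a methyl group and C5 a hydrogen. C4 bears a methyl group and a hydrogen, and S2 has no substituent.

What stands on the right? The product `C[C:1]1=[CH:5][CH2:8][S:2][C@H:4](C)[CH2:9]1` is a single six-membered ring, running C1, C5, C8, S2, C4, C9. C4 is now a stereocentre, drawn with one configuration.

One set of geometries, optimised at B3LYP-D3(BJ)/def2-SVP, serves both levels; all energies are electronic energies in the gas phase; each reaction energy is taken between the separate, relaxed molecules of the two sides.

This step's reaction energy is -34.7 kcal/mol at B3LYP/def2-SVP and -41.8 kcal/mol at B3LYP-D3(BJ)/def2-SVP, a shift of -7.1 kcal/mol.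

Within the class, over 160 counted steps, the median shift is -11.5 kcal/mol, with eight of ten between -14.2 kcal/mol and -7.9 kcal/mol; among those counted, this step lies over that span.

With a further step of this class in hand, the class's rule gives that step's reaction energy at B3LYP-D3(BJ)/def2-SVP as the one at B3LYP/def2-SVP less 11.5 kcal/mol, give or take 3.6 kcal/mol, that span's farthest reach from its median; that margin is on the change of level alone.

Applied to this step, the rule turns -34.7 kcal/mol into -46.2 kcal/mol (less 11.5 kcal/mol), against -41.8 kcal/mol at B3LYP-D3(BJ)/def2-SVP, 4.4 kcal/mol away, outside the margin; if the 11.5 kcal/mol is left out, the gap comes to 7.1 kcal/mol.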